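Student: Which bonds have to be made and broken in `c1ccc([C:1]([CH:8]=[CH2:5])=[N+:7]=[N-:3])cc1>>c1ccc([C:1]2=[CH:8][CH2:5][N:3]=[N:7]2)cc1`, and what should I allow for when I carry its barrier over to a next step of its class?

Tutor: The one bond to be made is C5-N3, and none has to be broken outright: C5-C8 and C1-N7 drop to single bonds, and C8-C1 rises to a double bond. As drawn, from left to right, this step is a 1,5-electrocyclisation of a vinyldiazo compound to a 3H-pyrazole. Start with the reactant. C1 carries three things: the phenyl group, the vinyl group and the diazo unit. In the vinyl group, C8 is the inner carbon with its one hydrogen, and C5 is the methylene end. In the diazo unit, N7 stands on C1 and bears a positive formal charge, while N3 is the terminal atom and bears a negative one. What is new in the product is a five-membered ring of C1, C8, C5, N3 and N7, and the formal charges are gone. C5 now bears N3 and two hydrogens, and the phenyl group stands on the ring carbon C1. Both barriers are electronic energies in the gas phase, counted from the reactant at its lowest located minimum, on geometries from B3LYP-D3(BJ)/def2-SVP. From M06-2X/def2-TZVP to ωB97M-V/def2-TZVP this step's barrier goes from 27.6 kcal/mol to 24.6 kcal/mol: by -3.0 kcal/mol. The 65 steps of its class computed alike show -3.4 kcal/mol in the median for that change, eight of ten between -3.8 kcal/mol and -3.0 kcal/mol: this step lies at the upper edge of that span. What carries over to a next step computed alike is the barrier at M06-2X/def2-TZVP plus the class's median, with an allowance of 0.4 kcal/mol, as an estimate of the barrier at ωB97M-V/def2-TZVP: eight of ten or more of the counted steps lay inside. If nothing is added, this step's barrier at M06-2X/def2-TZVP is 3.0 kcal/mol off the one at ωB97M-V/def2-TZVP; the class's median added gives a sum of 24.2 kcal/mol, 0.4 kcal/mol away: within the allowance. This step belongs to the 65 steps counted.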